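`COC(=O)Oc1cc[c:6]([O:9]/[C:5](C)=[N:3]/C)cc1`

Let us start with what is on the board. C5 carries a methyl group and is bound to both O9 and N3. N3 carries a methyl group as well. O9 ties C5 to the ring carbon C6, and para to C6 the ring bears a carbonate group. The step we have drawn is `COC(=O)Oc1cc[c:6]([O:9]/[C:5](C)=[N:3]/C)cc1>>COC(=O)Oc1cc[c:6]([N:3](C)[C:5](C)=[O:9])cc1`.

The step drawn here, read from left to right, is a Chapman rearrangement.

We can read the changes off the two sides. C6-N3 forms and C6-O9 breaks. In the drawing, O9-C5 rises to a double bond and C5-N3 drops to a single bond. O9 and N3 both sit on C5, so the ring passes from one neighbour of C5 to the other.

What would one make of this with no numbers at hand? The forecaster pictured C6 sitting between O9 and N3 in a tight arrangement. It reasoned that N3 should be only a moderate nucleophile and that the barrier should be high. The forecaster judged that the carbonate group should pull the barrier slightly down as an acceptor. It expected that N3 would begin bonding to C6 while C6-O9 would still be largely intact. The transition state should sit midway, and the whole motion should run as a single stage through one saddle.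

Now we turn to the calculation. The level is B3LYP-D3(BJ)/def2-SVP in the gas phase and the energies are given in electronic energy, unless something else is named; a barrier is counted from the minimum at the reactant end of the path. Bond orders are Wiberg bond orders in the IAO basis.

We put our finger on C6-N3 and C6-O9: 2% into the stretch of the path in which the bonds change, the electronic energy at B3LYP-D3(BJ)/def2-SVP in the gas phase stands at 18.5 kcal/mol above the minimum at the reactant end of the path; C6-N3 is 2.23 Å long (bond order 0.06), C6-O9 is 1.43 Å long (0.93).

Where does the transition state lie? The transition state comes at 44% of the stretch of the path in which the bonds change. The blind forecast that the transition state would be central holds: judged by how far the bond changes have come, the transition state is central.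

How high is that saddle? The calculation gives a 40.8 kcal/mol barrier in electronic energy above the minimum at the reactant end of the path at B3LYP-D3(BJ)/def2-SVP in the gas phase. Beside it stands a 41.0 kcal/mol barrier in electronic energy above the minimum at the reactant end of the path at ωB97M-V/def2-TZVP//B3LYP-D3(BJ)/def2-SVP in the gas phase. On the height of the climb, the blind forecast of 39.0 kcal/mol for the barrier in electronic energy above the minimum at the reactant end of the path at B3LYP-D3(BJ)/def2-SVP in the gas phase lies 1.8 kcal/mol under the calculated value and counts as a hit.

And how do C6-N3 and C6-O9 run against each other? C6-N3 is half changed at 44% of the stretch of the path in which the bonds change, and C6-O9 is half changed at 49% of that stretch. The blind forecast that C6-N3 would change before C6-O9 along the path stays open: the calculation does not settle it. The forecast that the path would run in one stage holds: along the path the bonds change in one stage.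

Back to C6-N3 and C6-O9 at a second point on the board: 77% into the stretch of the path in which the bonds change, the electronic energy at B3LYP-D3(BJ)/def2-SVP in the gas phase stands at 17.0 kcal/mol above the minimum at the reactant end of the path; C6-N3 is 1.56 Å long (bond order 0.89), C6-O9 is 2.05 Å long (0.13).

The point at 77% of that stretch is not the path's end: its energy stands 36.2 kcal/mol above the minimum at the product end of the path. The step has a reaction energy of -19.2 kcal/mol in electronic energy between the minima at the two ends of the path at B3LYP-D3(BJ)/def2-SVP in the gas phase.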